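`CC[C:2]#[N+:1][O-:9].FC(F)(F)[C:8]#[N:4]`

What does the group on C8 do to the step that joins a nitrile to `CCC#[N+][O-]`? The trifluoromethyl member runs as `CC[C:2]#[N+:1][O-:9].FC(F)(F)[C:8]#[N:4]>>CC[c:2]1[n:1][o:9][c:8](C(F)(F)F)[n:4]1`. The methoxymethyl member starts from the same `CC[C:2]#[N+:1][O-:9]`, with `COC[C:8]#[N:4]` in place of `[N:4]#[C:8]C(F)(F)F`, and ends at `CC[c:2]1[n:1][o:9][c:8](COC)[n:4]1`. Nothing else in the two pairs of molecules is changed. In both reactions, C2-N4 and O9-C8 form, and C2, N1, O9, C8 and N4 end up in a five-membered ring. C2-N1 and N4-C8, drawn triple in the reactants, become ring bonds of the product. The varied group sits directly on C8, an atom that gains a bond; N4, the atom bonded to C8, gains the other new bond.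

Three questions arise from this drawing. How high is the barrier with each group? How far has each new bond come at the transition state? And what charge sits on the atoms around the group?

The energies come first. Here the level is ωB97M-V/def2-TZVP//B3LYP-D3(BJ)/def2-SVP in the gas phase, energies are told in electronic energy and a barrier is measured from the separated molecules, save where something else is named. For this pair, from the trifluoromethyl member to the methoxymethyl member the barrier in electronic energy above the separated molecules at ωB97M-V/def2-TZVP//B3LYP-D3(BJ)/def2-SVP in the gas phase goes up by 2.5 kcal/mol, from 8.5 kcal/mol to 11.0 kcal/mol. Alongside that result, the barrier in electronic energy above the separated molecules at B3LYP-D3(BJ)/def2-SVP in the gas phase for the trifluoromethyl member, 6.2 kcal/mol, is lower than that for the methoxymethyl member, 8.0 kcal/mol.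

Next come the two transition states. Charges are IAO charges and bond orders are Wiberg bond orders in the IAO basis, at B3LYP-D3(BJ)/def2-SVP. O9-C8 is the bond on the carbon that carries the group, and C2-N4 is the bond at its neighbour N4. At the transition state of the trifluoromethyl member, O9-C8 and C2-N4 are about equally far along. Setting the pair side by side, the two members are about the same in the share of its change in bond order that C2-N4 has made, the share of its change in bond order that O9-C8 has made and the charge on C2, all at the transition state. The transition state is early in both members. At the end of the path, the reaction energy in electronic energy between the separate, relaxed molecules of the two sides at ωB97M-V/def2-TZVP//B3LYP-D3(BJ)/def2-SVP in the gas phase for the methoxymethyl member, -59.6 kcal/mol, is higher than that for the trifluoromethyl member, -64.3 kcal/mol.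

The reacting atoms around the group remain to be examined. On the carbon that bears the group, the charge on C8 at the transition state of the trifluoromethyl member, 0.10 e, is more negative than that at the transition state of the methoxymethyl member, 0.14 e. The nitrogen joined to that carbon carries -0.25 e on N4 at the transition state of the trifluoromethyl member, set against -0.27 e on N4 at the transition state of the methoxymethyl member. At the oxygen end of the new bond, the charge on O9 at the transition state of the trifluoromethyl member, -0.33 e, is more positive than that at the transition state of the methoxymethyl member, -0.38 e.

Does the charge on O9 go along with the barrier in this pair?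

In this pair the lower barrier in electronic energy above the separated molecules at ωB97M-V/def2-TZVP//B3LYP-D3(BJ)/def2-SVP in the gas phase goes with the less negative charge on O9 at the transition state.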